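`O=[N+]([O-])c1ccc(/[C:7]([CH3:5])=[CH:4]/[CH:1]=[O:2])cc1`

The reactant is an unsaturated aldehyde with a para-nitrophenyl ring on the far carbon of its alkene. Reading the labels: C1 is the aldehyde carbon and carries O2 as its carbonyl oxygen; C1 is bonded to C4, and C4 is joined by a double bond to C7. C7 bears the aryl ring and a methyl group, whose carbon is C5, and H5 is one of the three hydrogens of that methyl group. The nitro group stands on the ring carbon opposite C7 and is untouched in the drawing. The reaction as drawn is `O=[N+]([O-])c1ccc(/[C:7]([CH3:5])=[CH:4]/[CH:1]=[O:2])cc1>>O=[N+]([O-])c1ccc([C:7](=[CH2:5])/[CH:4]=[CH:1]\[OH:2])cc1`. The step drawn here, read from left to right, is a [1,5] sigmatropic shift of hydrogen from a methyl group, cis to the carbonyl group, to the oxygen of an enone or enal, giving a dienol.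

The chain that links the two reacting atoms runs from C5 through C7, C4 and C1 to O2. H5 leaves C5 and ends on O2: H5-C5 breaks and H5-O2 forms, so one bond forms and one breaks. The drawing also moves the double bonds along the chain: C5-C7 rises to a double bond, C7-C4 drops to a single bond, C4-C1 rises to a double bond and C1-O2 drops to a single bond. Read from the drawing, the product is a dienol with its hydroxyl group on C1 and a methylene end at C5. What remains open is how high the path climbs, where along it the transition state stands, and how the two ends compare in energy.

What follows is electronic energy at B3LYP-D3(BJ)/def2-SVP in the gas phase wherever nothing else is named, with each barrier counted from the minimum at the reactant end of the path. Bond orders are Wiberg bond orders in the IAO basis. The atoms to watch on the path are H5, C5 and O2. At 6% of the stretch of the path in which the bonds change the electronic energy at B3LYP-D3(BJ)/def2-SVP in the gas phase is 10.1 kcal/mol above the minimum at the reactant end of the path, with H5-O2 at 1.82 Å (bond order 0.05), H5-C5 at 1.10 Å (0.88).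

Where does the transition state lie? The transition state comes at 44% of the stretch of the path in which the bonds change. How high does it stand? The calculation gives a barrier of 27.9 kcal/mol in electronic energy above the minimum at the reactant end of the path at B3LYP-D3(BJ)/def2-SVP in the gas phase, and beside it stands a barrier of 29.8 kcal/mol in electronic energy above the minimum at the reactant end of the path at ωB97M-V/def2-TZVP//B3LYP-D3(BJ)/def2-SVP in the gas phase. How far have the bond changes come at that saddle point? Judged by how far the bond changes have come at the transition state, 53% on average (under 40% early, over 60% late), the transition state is central; the per cent of the stretch says where it lies on the way, which is another measure. At H5, H5-C5 and H5-O2 are about equally far along at the transition state. The path runs in one stage.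

Attention returns to H5-O2 and H5-C5. At 97% of the stretch of the path in which the bonds change the electronic energy at B3LYP-D3(BJ)/def2-SVP in the gas phase is 14.3 kcal/mol above the minimum at the reactant end of the path, with H5-O2 at 0.98 Å (bond order 0.77), H5-C5 at 1.90 Å (0.07). The point at 97% of that stretch is not the path's end: its energy stands 3.2 kcal/mol above the minimum at the product end of the path. The step has a reaction energy in electronic energy between the minima at the two ends of the path at B3LYP-D3(BJ)/def2-SVP in the gas phase that comes to 11.1 kcal/mol.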